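Look at the labels in `Br[C:4]#[N+:8][O-:7].O=C(Oc1ccccc1)[CH:3]=[CH2:6]>>O=C(Oc1ccccc1)[C@@H:3]1[O:7][N:8]=[C:4](Br)[CH2:6]1`: two bonds have to be made, C4-C6 and O7-C3. Does anything have to be broken? As drawn, no bond goes away entirely. C6-C3 drops to a single bond, and C4-N8 goes from a triple bond to a double bond. C3, O7, N8, C4 and C6 then stand in a five-membered ring, with the bromine on C4 and the phenyl ester group on C3. As drawn, from left to right, this step is a 1,3-dipolar cycloaddition of a nitrile oxide to an alkene.

What do you need for a barrier? You need a saddle point between the two sides. In the calculation, that saddle point and the minima on both sides were optimised at B3LYP-D3(BJ)/def2-SVP. At the saddle point the reacting atoms form a ring of five atoms, and the ester carbonyl group is s-cis to the reacting C6-C3 double bond. Every other level you meet today is a single point on those structures. That leaves two open questions. How high is the barrier? And how much does the number differ from level to level?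

Unless the sentence names something else, read every energy as electronic energy at B3LYP-D3(BJ)/def2-SVP in the gas phase and every barrier as measured from the separated molecules. For the level of the geometry itself, the calculation gives a barrier of 2.4 kcal/mol at B3LYP-D3(BJ)/def2-SVP in the gas phase, in electronic energy, above the separated molecules. Now keep the structures and change the level, and you have a barrier of 6.7 kcal/mol at B3LYP/6-31G(d)//B3LYP-D3(BJ)/def2-SVP in the gas phase, in electronic energy, above the separated molecules. The next single point brings a barrier of 3.0 kcal/mol at PBE0-D3(BJ)/def2-SVP//B3LYP-D3(BJ)/def2-SVP in the gas phase, in electronic energy, above the separated molecules. What happens when you change the basis set on that name? You get a barrier of 4.2 kcal/mol at PBE0-D3(BJ)/def2-TZVP//B3LYP-D3(BJ)/def2-SVP in the gas phase, in electronic energy, above the separated molecules. Two levels remain. One of them comes out with a barrier of 9.6 kcal/mol at M06-2X/def2-TZVP//B3LYP-D3(BJ)/def2-SVP in the gas phase, in electronic energy, above the separated molecules. The other one closes the series with a barrier of 8.7 kcal/mol at ωB97X-D/def2-TZVP//B3LYP-D3(BJ)/def2-SVP in the gas phase, in electronic energy, above the separated molecules.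

Now look at the other end of the step, the product `O=C(Oc1ccccc1)[C@H]1CC(Br)=NO1`. The level of the geometry has a reaction energy of -46.8 kcal/mol at B3LYP-D3(BJ)/def2-SVP in the gas phase, in electronic energy, between the separate, relaxed molecules of the two sides. Take the levels in the same order, and you begin with a reaction energy of -47.2 kcal/mol at B3LYP/6-31G(d)//B3LYP-D3(BJ)/def2-SVP in the gas phase, in electronic energy, between the separate, relaxed molecules of the two sides. Then you have a reaction energy of -53.2 kcal/mol at PBE0-D3(BJ)/def2-SVP//B3LYP-D3(BJ)/def2-SVP in the gas phase, in electronic energy, between the separate, relaxed molecules of the two sides. Beside it stands a reaction energy of -52.5 kcal/mol at PBE0-D3(BJ)/def2-TZVP//B3LYP-D3(BJ)/def2-SVP in the gas phase, in electronic energy, between the separate, relaxed molecules of the two sides. The next entry is a reaction energy of -50.9 kcal/mol at M06-2X/def2-TZVP//B3LYP-D3(BJ)/def2-SVP in the gas phase, in electronic energy, between the separate, relaxed molecules of the two sides. The series ends with a reaction energy of -50.1 kcal/mol at ωB97X-D/def2-TZVP//B3LYP-D3(BJ)/def2-SVP in the gas phase, in electronic energy, between the separate, relaxed molecules of the two sides.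

Back to the barrier: how far does each level stand from the level of the geometry? Go through them once again, in the same order. Set against B3LYP-D3(BJ)/def2-SVP, B3LYP/6-31G(d)//B3LYP-D3(BJ)/def2-SVP raises the barrier, counted from the separated molecules, by 4.3 kcal/mol; both barriers are in electronic energy in the gas phase. Next, set against B3LYP-D3(BJ)/def2-SVP, PBE0-D3(BJ)/def2-SVP//B3LYP-D3(BJ)/def2-SVP moves the barrier, counted from the separated molecules, by 0.6 kcal/mol: the two values count as about the same; both barriers are in electronic energy in the gas phase. Then, set against B3LYP-D3(BJ)/def2-SVP, PBE0-D3(BJ)/def2-TZVP//B3LYP-D3(BJ)/def2-SVP raises the barrier, counted from the separated molecules, by 1.8 kcal/mol; both barriers are in electronic energy in the gas phase. For the fourth level, set against B3LYP-D3(BJ)/def2-SVP, M06-2X/def2-TZVP//B3LYP-D3(BJ)/def2-SVP raises the barrier, counted from the separated molecules, by 7.2 kcal/mol; both barriers are in electronic energy in the gas phase. And for the fifth, set against B3LYP-D3(BJ)/def2-SVP, ωB97X-D/def2-TZVP//B3LYP-D3(BJ)/def2-SVP raises the barrier, counted from the separated molecules, by 6.3 kcal/mol; both barriers are in electronic energy in the gas phase.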